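On the reactant side, `C[C:6]1(C)[O:1][CH:7]=[C:3]1c1cccc(F)c1`, two methyl groups sit on C6, a fluorophenyl group sits on C3, and C7 carries one hydrogen. The fluorine stands meta to the aryl carbon attached to C3. On the product side stands `C[C:6](C)=[C:3](c1cccc(F)c1)[CH:7]=[O:1]`. As drawn, from left to right, this step is a four-electron ring opening of a 2H-oxete. The reactant is a four-membered ring of one oxygen and three carbons, with one double bond between two of those carbons. The product is an open-chain aldehyde whose carbonyl carbon is attached to a tetrasubstituted alkene, and the aryl ring is its one remaining ring. Both sides hold the same atoms. O1-C6 breaks, and this is the one connection that is gone on the product side; O1 then has C7 as its one bonded neighbour. No new connection appears between atoms that were unbonded: the other changes lie in bonds present on both sides. C3-C6 rises to a double bond, which makes C6, with its two methyl groups, one end of the alkene. O1-C7 rises to a double bond, which makes C7, with its hydrogen, the aldehyde carbon. C7-C3 drops to a single bond, and C3, with its fluorophenyl group, links the aldehyde carbon to C6. Throughout this class one molecule becomes another; the two reaction energies told here are taken between the reactant and the product, each at its lowest located minimum, as the product side's energy less the reactant side's; a single level serves throughout, B3LYP-D3(BJ)/def2-SVP in the gas phase, for geometries and harmonic frequencies too. In electronic energy the reaction energy is -18.8 kcal/mol, with zero-point energy -19.6 kcal/mol: this step's correction comes to -0.8 kcal/mol. Every vibration keeps some energy even at absolute zero, its zero-point energy; no molecule is gained or lost here, so the correction reflects stiffer or softer vibrations, not more or fewer of them. Over all 14,077 computed steps in which one molecule becomes another, whatever their class, none larger than 26 non-hydrogen atoms, the middle one of the corrections is 0.0 kcal/mol; four in five stay between -0.9 kcal/mol and +1.8 kcal/mol; for a step whose class is not counted, that gives: the electronic reaction energy as it stands, margin 1.8 kcal/mol. Among 319 counted steps of this class the median correction is -0.5 kcal/mol; -0.9 kcal/mol to -0.2 kcal/mol holds four in five; this step lies inside that range. The finer rule puts the reaction energy with zero-point energy of a further step of the class at its electronic reaction energy less 0.5 kcal/mol, margin 0.4 kcal/mol, as far as that range reaches from the median; such a margin covers the correction alone and says nothing of how accurate either reaction energy is. Here the rule by the count of molecules leaves -18.8 kcal/mol as it stands, and the calculation gives -19.6 kcal/mol: a gap of 0.8 kcal/mol, inside that rule's margin of 1.8 kcal/mol. The class's rule yields -18.8 kcal/mol less 0.5 kcal/mol, that is -19.3 kcal/mol, and leaves 0.3 kcal/mol to the computed -19.6 kcal/mol: inside the class's margin of 0.4 kcal/mol; on this step the class's rule is the closer of the two.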